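`CC[N+:3](=[CH2:7])[O-:8].CO[CH:5]=[CH2:9]>>CC[N:3]1[CH2:7][C@H:5](OC)[CH2:9][O:8]1`

`c1ccc([N+:3](=[CH2:7])[O-:8])cc1.CO[CH:5]=[CH2:9]>>CO[C@@H:5]1[CH2:7][N:3](c2ccccc2)[O:8][CH2:9]1`

One class holds both reactions shown: taken from left to right as drawn, either one is a 1,3-dipolar cycloaddition of a nitrone to an alkene.

The ethyl member and the phenyl member have the same alkene on the left-hand side: C5 carries a methoxy group, C9 is the methylene end, and a double bond joins the two. Its partner on that side is in each case a nitrone. In it, the methylene carbon C7 is doubly bonded to N3, and N3, with a formal positive charge, is bonded to O8, with a formal negative charge. The right-hand side of each reaction holds one neutral molecule with a saturated five-membered ring, made up of N3, C7, C5, C9 and O8. Two new bonds stand there, C7-C5 and O8-C9, and they close that ring. C7-N3 drops to a single bond, and C5-C9 drops to a single bond. The formal charges on N3 and O8 are gone. The one group that is changed is the substituent on N3: the ethyl member has an ethyl group there, and the phenyl member has a phenyl ring, bonded through one of its ring carbons. That group sits on N3 on both sides, and N3 is an atom whose bonds change.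

Both reaction energies are defined alike: the difference between the separate, relaxed molecules of the two sides, with the left-hand side subtracted; only the level changes; the reaction energies stay electronic and in the gas phase; lower means more negative or less positive, and a lower member is named only where the two differ by more than 1.0 kcal/mol; structures are not part of the comparison: reactants and products are those optimised at B3LYP-D3(BJ)/def2-SVP for both levels. Taken at B3LYP-D3(BJ)/def2-SVP, the reaction energy is -25.9 kcal/mol in the ethyl member's case and -31.3 kcal/mol in the phenyl member's: a difference of 5.4 kcal/mol, and the phenyl member lies lower. At B3LYP-D3(BJ)/def2-TZVP the reaction energy of the ethyl member is -19.1 kcal/mol and that of the phenyl member -24.1 kcal/mol; the phenyl member's reaction energy is the lower of the two, by 5.0 kcal/mol. Run the phenyl member's reaction forwards and the ethyl member's backwards, on paper: the energy of that exchange is the phenyl member's reaction energy less the ethyl member's. The step from B3LYP-D3(BJ)/def2-SVP to B3LYP-D3(BJ)/def2-TZVP changes the reaction energy of the ethyl member by +6.8 kcal/mol and that of the phenyl member by +7.2 kcal/mol; the difference was -5.4 kcal/mol and becomes -5.0 kcal/mol: a change of 0.4 kcal/mol. For this class the count runs over 542 pairs, which draw on 654 reactions: the median sizes are 7.4 kcal/mol for the shift of a reaction energy and 0.6 kcal/mol for the change of a difference; in eight pairs out of ten the change stays at 1.2 kcal/mol or less; for the 389 pairs that can be ranked at B3LYP-D3(BJ)/def2-SVP, the ranking at B3LYP-D3(BJ)/def2-TZVP is the same in 358, reversed in none and too close to call in 31; the pairs counted for the class include this pair. Looking ahead to the next pair of this class, the difference at B3LYP-D3(BJ)/def2-SVP serves as the estimate at B3LYP-D3(BJ)/def2-TZVP, to within 1.2 kcal/mol eight times out of ten; in 358 of the 389 ranked pairs the lower member stays the same; for a single reaction energy the median shift is 7.4 kcal/mol: at least twice a difference's 0.6 kcal/mol; agreement between the two settings is counted; the accuracy of either level is a separate matter. The rule, applied to this pair, misses by 0.4 kcal/mol, within the 1.2 kcal/mol allowed; at B3LYP-D3(BJ)/def2-SVP as at B3LYP-D3(BJ)/def2-TZVP, the lower reaction energy belongs to the phenyl member.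

How often such an estimate holds was counted on some computed cases of the class; for further cases it may hold less often.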